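`CC(=O)c1ccc([C@@H:3]2[CH:7]=[CH:8][CH2:4][S@@:5](=O)[O:6]2)cc1`

What happens to the bonds in this step, and how far does its barrier depend on the kind of calculation?

Start with what sits on the reacting atoms. C3 is a ring carbon with one hydrogen; it is bonded to O6 and C7, and it carries a benzene ring with an acetyl group in the para position. C7 and C8 are the two alkene carbons of the ring, each with one hydrogen. C4 is a methylene carbon bonded to C8 and S5. S5 is bonded to O6 and C4 and also carries a doubly bonded oxygen outside the ring. The reaction as drawn is `CC(=O)c1ccc([C@@H:3]2[CH:7]=[CH:8][CH2:4][S@@:5](=O)[O:6]2)cc1>>CC(=O)c1ccc(/[CH:3]=[CH:7]\[CH:8]=[CH2:4])cc1.O=[S:5]=[O:6]`. As drawn, from left to right, this step is a retro-hetero-Diels-Alder loss of sulfur dioxide from a sultine to a diene.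

The sultine is a six-membered ring made of C3, C7, C8, C4, S5 and O6, with stereocentres at C3 and S5. Two of its single bonds are cut: C4-S5 breaks, and C3-O6 breaks. S5 leaves with both its oxygens, and O6-S5 rises to a double bond. In the carbon chain, C7-C3 rises to a double bond, C4-C8 rises to a double bond, and C8-C7 drops to a single bond. No hydrogen moves. What is new in the organic product is an open chain with two double bonds: C3 now bears the aryl group and one hydrogen, C4 ends the chain as a terminal methylene, and the C7-C3 double bond is drawn with the aryl group and C8 on the same side. At the saddle point the reacting atoms form a ring of six atoms, and the transition state is endo.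

The geometries come from B3LYP-D3(BJ)/def2-SVP; the barriers, electronic energies in the gas phase, count from the reactant at its lowest located minimum. The barrier of this step: 20.2 kcal/mol at B3LYP-D3(BJ)/def2-SVP; 26.0 kcal/mol at ωB97M-V/def2-TZVP; the move, +5.8 kcal/mol. The 82 steps of its class computed alike show +5.3 kcal/mol in the median for that change, eight of ten between +3.5 kcal/mol and +8.0 kcal/mol: this step lies inside that span. A next step of this class computed alike: its barrier at B3LYP-D3(BJ)/def2-SVP plus the class's median, give or take 2.7 kcal/mol, is what to expect at ωB97M-V/def2-TZVP: it held in eight of ten or more of these steps. For this step too the sum came within the allowance: 25.5 kcal/mol, 0.5 kcal/mol from its barrier at ωB97M-V/def2-TZVP; with nothing added the two barriers lie 5.8 kcal/mol apart; this step is itself among the 82 steps counted.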